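The bonds to make and break carry their labels in `CC[n:7]1[n:1][c:8](-c2ccc(Br)cc2)[o:6][c:2]1=O>>CC[N-:7][N+:1]#[C:8]c1ccc(Br)cc1.O=[C:2]=[O:6]`. As drawn, from left to right, this step is a loss of carbon dioxide from a 1,3,4-oxadiazol-2(3H)-one to a nitrile imine. Two bonds break, C8-O6 and N7-C2, and no bond forms between atoms that are unbonded on the left. The left side is a five-membered ring of N7, N1, C8, O6 and C2. N7 carries an ethyl group and is bonded to N1 and to the carbonyl carbon C2. C8 carries a phenyl ring with bromine para to the point of attachment, and it is bonded to N1 and to the ring oxygen O6. C2 holds two oxygens, its carbonyl oxygen and O6. N1 has no substituent. Cut at those two bonds, the ring gives two molecules. C2 and its two oxygens make up carbon dioxide, where C2-O6 rises to a double bond. The other molecule is an open chain, with C8 joined to N1 and N1 joined to N7. C8-N1 is the ring's carbon-nitrogen double bond on the left and a triple bond on the right. In that chain N1 bears a formal positive charge and N7 a formal negative charge. Nothing was optimised in a solvent model: the gas-phase geometries are kept, and the energy in such a model is computed on them as they are; barriers are told in electronic energy, at B3LYP-D3(BJ)/def2-SVP; barriers are heights above the reactant at its lowest located minimum. The barrier of this step is 54.9 kcal/mol in the gas phase, 52.8 kcal/mol in a conductor-like polarizable continuum model of toluene: a change of -2.1 kcal/mol. Taking the 111 counted steps of the class together, the median shift of the barrier is -2.1 kcal/mol; eight of ten lie between -2.8 kcal/mol and -1.4 kcal/mol; this step belongs to those counted and lies within that span. With a further step of the class in view, the estimate of the barrier in the conductor-like model of toluene is the value in the gas phase less 2.1 kcal/mol; the margin on that is 0.7 kcal/mol, the span's greatest distance from the median; that margin is on the change of medium alone. For the step at hand, 54.9 kcal/mol less 2.1 kcal/mol gives 52.8 kcal/mol, the very value computed in the conductor-like model of toluene, to the tenth; with nothing taken off the gap would be 2.1 kcal/mol.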